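Which groups sit on the reacting atoms? In the reaction `[H]/[N:9]=[C:3](\N[C:4](=C)[CH2:5][NH2:8])C(C)C>>C=[C:4]1N[C:3]1(C(C)C)[NH2:9].[NH:8]=[CH2:5]`, C3 carries an isopropyl group, C4 carries a methylene end by a double bond, and one unlabelled nitrogen links C3 to C4.

Sorted by what happens to the bonds, this step stands with steps that start from one molecule, from two public data sets, recomputed at one level, in which likewise a carbon-carbon bond forms, a hydrogen-nitrogen bond forms, a carbon-carbon bond breaks, a hydrogen-nitrogen bond breaks, a carbon-nitrogen single bond becomes a double bond and a carbon-nitrogen double bond becomes a single bond. Membership goes by the changing bonds and by which of them share an atom, not by what else the molecule bears; the largest member has 10 non-hydrogen atoms.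

What is the reactant? It is one open-chain molecule without a ring. C3 is the carbon of an amidine: a double bond joins it to the imine nitrogen N9, which bears one hydrogen, and a single bond joins it to the linking nitrogen, which also bears one hydrogen. C4 is singly bonded to the methylene carbon C5. C5 carries the primary amino nitrogen N8, whose two hydrogens include H8.

Which bonds change? Two bonds form and two break. At C4, C5-C4 breaks and C3-C4 forms. Between the two outer nitrogens, N8-H8 breaks and N9-H8 forms. C5-N8 rises to a double bond, and C3-N9 drops to a single bond. At the saddle point the reacting atoms C3, C4, C5, N8, H8 and N9 form a ring of six atoms.

What comes out? Two molecules do. One is the imine `[CH2:5]=[NH:8]`, in which N8 now bears a single hydrogen. The other is `C=[C:4]1N[C:3]1([NH2:9])C(C)C`, with a new three-membered ring of C3, C4 and the linking nitrogen. In it C3 now bears the isopropyl group and an amino group, N9 with two hydrogens, and C4 bears the methylene end.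

The two barriers are taken from the minimum at the reactant end of the path; one level serves throughout, B3LYP-D3(BJ)/def2-SVP in the gas phase, for geometries and harmonic frequencies too; in this class one molecule passes through the saddle point. A barrier with zero-point energy is the electronic barrier plus the change in the energy that vibrations retain at absolute zero. The electronic barrier of this step, 78.6 kcal/mol, becomes 73.9 kcal/mol with zero-point energy: the correction amounts to -4.7 kcal/mol. Counted over 39 of the class's steps, the correction has a median of -3.5 kcal/mol; the middle four fifths reach from -4.8 kcal/mol to -2.6 kcal/mol; the step told here lies inside that range. The rule to carry over: electronic barrier less 3.5 kcal/mol gives the barrier with zero-point energy, within 1.3 kcal/mol for at least four in five counted steps. What the median correction gives here, 75.1 kcal/mol, misses the computed 73.9 kcal/mol by 1.2 kcal/mol: inside the margin.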